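`c1cc([CH:5]=[CH2:3])cs1.Fc1c(F)c(F)c([C:10](=[O:1])[O:4][OH:7])c(F)c1F>>c1cc([C@@H:5]2[CH2:3][O:7]2)cs1.Fc1c(F)c(F)c([C:10]([OH:1])=[O:4])c(F)c1F`

`c1cc([CH:5]=[CH2:3])cs1.CC(C)[C:10](=[O:1])[O:4][OH:7]>>c1cc([C@H:5]2[CH2:3][O:7]2)cs1.CC(C)[C:10]([OH:1])=[O:4]`

One class holds both reactions shown: taken from left to right as drawn, either one is an epoxidation of an alkene by a peracid (the Prilezhaev reaction).

Both the pentafluorophenyl member and the isopropyl member start from the same alkene, a thiophene ring carrying a vinyl group, with C5 the vinyl carbon on the ring and C3 the terminal methylene carbon. Its partner on the left-hand side is a peracid in each case: C10 carries O1 as the carbonyl oxygen and O4 as a single-bonded oxygen, O4 is joined to O7, and O7 carries H7. On the right-hand side stand an epoxide on the thiophene ring and a carboxylic acid. The epoxide is a three-membered ring. Its oxygen is O7, bonded to both C3 and C5. In the acid, C10 carries O4 as the carbonyl oxygen and O1 as the hydroxyl oxygen, with the former H7 on O1. Three new bonds stand on the right-hand side: C3-O7, C5-O7 and H7-O1. Two bonds of the left-hand side are gone: O7-H7 and O7-O4. C3-C5 drops to a single bond, C10-O1 drops to a single bond, and O4-C10 rises to a double bond. The one group that is changed is the substituent on C10: pentafluorophenyl in the pentafluorophenyl member, isopropyl in the isopropyl member. It sits on C10 on both sides, on the carbon whose bonds to O1 and O4 change, in the peracid on the left and in the acid on the right. C3 and C5 belong to the other molecule on each side.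

Structures are not part of the comparison: reactants and products are the gas-phase ones in both media; neither the kind of energy nor the level changes: each number is an electronic reaction energy at B3LYP-D3(BJ)/def2-SVP; reaction energies are ranked with their signs, the more negative being the lower, and not ranked at 1.0 kcal/mol or less apart; either member's reaction energy is a difference between the separate, relaxed molecules of the two sides: right-hand side less left-hand side. Taken in the gas phase, the reaction energy is -46.5 kcal/mol in the pentafluorophenyl member's case and -44.7 kcal/mol in the isopropyl member's; the two differ by 1.8 kcal/mol, with the pentafluorophenyl member the lower. The pentafluorophenyl member has a reaction energy of -48.0 kcal/mol in a conductor-like polarizable continuum model of toluene, the isopropyl member one of -45.9 kcal/mol; the two differ by 2.1 kcal/mol, with the pentafluorophenyl member the lower. On paper, the isopropyl member's reaction forwards and the pentafluorophenyl member's backwards add up to an exchange, whose energy is the isopropyl member's reaction energy less the pentafluorophenyl member's. Putting the conductor-like model of toluene in place of the gas phase shifts the pentafluorophenyl member's reaction energy by -1.5 kcal/mol and the isopropyl member's by -1.2 kcal/mol; the difference was +1.8 kcal/mol and becomes +2.1 kcal/mol: a change of 0.3 kcal/mol. In this class, where 570 pairs of 412 reactions are counted, 0.2 kcal/mol is the median size of a difference's change, 1.5 kcal/mol that of a reaction energy's shift; in eight pairs out of ten the change is 0.5 kcal/mol or less; of 314 pairs with a lower member in the gas phase, that member is still the lower in the conductor-like model of toluene in 302, the other one in none, and the call is too close in 12; this pair was itself counted. If a further pair from the class is to be judged, the difference in the gas phase is kept as the estimate in the conductor-like model of toluene, with 0.5 kcal/mol either way covering eight cases out of ten; the lower member stays the lower in 302 of 314 pairs that can be ranked; one reaction energy alone shifts by 1.5 kcal/mol in the median, at least double the 0.2 kcal/mol of a difference; what is measured is the change of medium, not the error of the continuum model. This pair's own difference changes by 0.3 kcal/mol between the two settings, within the rule's 0.5 kcal/mol; in the gas phase as in the conductor-like model of toluene, the lower reaction energy belongs to the pentafluorophenyl member.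

How often such an estimate holds was counted on some computed cases of the class; for further cases it may hold less often.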